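How high is the barrier for this cycloaddition when the phenyl group on the nitrogen is exchanged for a cyclopropyl group?

Let us begin with the drawing, before any number. The phenyl member is `c1ccc([N+:6](=[CH2:4])[O-:9])cc1.C1C[CH:8]=[CH:7]1>>c1ccc([N:6]2[CH2:4][C@H:7]3CC[C@H:8]3[O:9]2)cc1`. Its dipole is `c1ccc([N+:6](=[CH2:4])[O-:9])cc1` and its partner is cyclobutene, `C1C[CH:8]=[CH:7]1`. The cyclopropyl member keeps that partner and starts from `C1CC1[N+:6](=[CH2:4])[O-:9]`. Now look at where the two groups stand. Each sits on N6, and N6 takes on no new bond of its own. Two of its neighbours do: C4 forms a new bond to C7, and O9 forms a new bond to C8. The change therefore stands on the atom between the two reacting ends of the dipole.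

The forecaster reasoned that a phenyl group on N6 would conjugate with the dipole and, mistakenly, that it would spread the positive charge into the ring, though no resonance form moves that charge off N6 into the phenyl group. It expected part of that supposed delocalization to be lost as the dipole bends toward the transition state. An extra distortion cost should therefore fall on the phenyl member. The forecaster thought a cyclopropyl group would conjugate only weakly and leave the dipole's frontier orbitals high. The forecaster concluded that the cyclopropyl member would have the lower barrier, and it guessed a size for the gap.

The setting, unless another is named: electronic energy, ωB97M-V/def2-TZVP//B3LYP-D3(BJ)/def2-SVP, the gas phase, with a barrier measured from the separated molecules. On the direction of the effect, the blind forecast that the cyclopropyl member would have the lower barrier does not hold: the barrier in electronic energy above the separated molecules at ωB97M-V/def2-TZVP//B3LYP-D3(BJ)/def2-SVP in the gas phase for the cyclopropyl member, 11.5 kcal/mol, is higher than that for the phenyl member, 7.5 kcal/mol. The blind forecast of 2.5 kcal/mol for the gap by which the cyclopropyl member would lie below the other, both barriers taken in electronic energy above the separated molecules at ωB97M-V/def2-TZVP//B3LYP-D3(BJ)/def2-SVP in the gas phase, came out 6.5 kcal/mol too large. Going from the phenyl member to the cyclopropyl member, the barrier in electronic energy above the separated molecules at ωB97M-V/def2-TZVP//B3LYP-D3(BJ)/def2-SVP in the gas phase of the cyclopropyl member lies 4.0 kcal/mol above that of the phenyl member.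

What do the two transition states look like? In each, the reacting atoms form a ring of five atoms, and the approach is exo. By bond order is meant the Wiberg bond order in the IAO basis, at B3LYP-D3(BJ)/def2-SVP. C4 is one of the two reacting atoms bonded to N6. The bond to ask about now is C4-C7. The share of its change in bond order that C4-C7 has made at the transition state of the phenyl member, 34%, is smaller than that at the transition state of the cyclopropyl member, 40%. O9 is the other reacting atom bonded to N6. Turning to O9-C8, the two members are about the same in the share of its change in bond order that O9-C8 has made and the synchronicity, all at the transition state. Taking the two new bonds as a pair, on average the two forming bonds stand at 31% of their change in bond order at the transition state of the phenyl member, and on average the two forming bonds stand at 36% of their change in bond order at the transition state of the cyclopropyl member. Placed on the path, the transition state is early in both members.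

Now the end of the step: `c1ccc([N:6]2[CH2:4][C@H:7]3CC[C@H:8]3[O:9]2)cc1` for the phenyl member and `C1CC1[N:6]1[CH2:4][C@@H:7]2CC[C@@H:8]2[O:9]1` for the cyclopropyl member. Each product holds a five-membered ring with N6 and O9 in it, fused to a four-membered ring. For these products, the reaction energy in electronic energy between the separate, relaxed molecules of the two sides at ωB97M-V/def2-TZVP//B3LYP-D3(BJ)/def2-SVP in the gas phase for the cyclopropyl member, -43.7 kcal/mol, is higher than that for the phenyl member, -47.0 kcal/mol. Finally, for the barriers once more, the barrier in electronic energy above the separated molecules at B3LYP-D3(BJ)/def2-SVP in the gas phase for the phenyl member, 1.9 kcal/mol, is lower than that for the cyclopropyl member, 6.4 kcal/mol.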